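The question is which bonds change in `c1coc([C@@H:1]2[N:6]=[CH:4][CH2:7]2)c1>>c1coc(/[CH:1]=[N:6]\[CH:4]=[CH2:7])c1` and how high the barrier of this step is.

C7-C1 breaks, N6-C1 rises to a double bond, C7-C4 rises to a double bond, and C4-N6 drops to a single bond. No bond forms between atoms that are apart in the reactant, so the step is a ring opening and the two structures are isomers.

The reactant `[CH:4]1=[N:6][C@@H:1](c2ccco2)[CH2:7]1` is a four-membered ring of C1, N6, C4 and C7. C1 carries one hydrogen and the furan ring, is joined to N6 and C7, and is the one stereocentre of the molecule. N6 is the ring nitrogen, with a single bond to C1 and a double bond to C4. C4 carries one hydrogen. C7 is a methylene group that links C4 to C1.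

Going round the ring, one of its four bonds, C7-C1, is absent from the product, and the other three persist between the same atoms, each with a new order. The tally at these four atoms is simple: one ring bond is given up and one double bond is gained.

The product `[CH2:7]=[CH:4]/[N:6]=[CH:1]\c1ccco1` is an open chain that runs from the furan ring through C1, N6 and C4 to a methylene end at C7. As drawn, C1 is no longer a stereocentre, and the furan ring and C4 stand on the same side of the N6-C1 double bond. No hydrogen moves: C1 and C4 each keep one and C7 keeps two. The furan ring is drawn alike on both sides of the arrow, with its oxygen next to the carbon that bears C1, and none of its bonds changes.

How high the barrier of this step stands is a matter for the calculation.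

Energies are electronic, at B3LYP-D3(BJ)/def2-SVP; the barrier is counted from the minimum at the reactant end of the path; each number in a solvent rests on single points at the gas-phase geometries and is set against the gas phase; 0.5 kcal/mol or less counts as about the same.

For the opening of the ring the calculation finds a barrier of 33.8 kcal/mol in the gas phase.

In acetonitrile the conductor-like model raises the barrier by 0.5 kcal/mol and SMD raises it by 1.5 kcal/mol: the first counts as about the same as in the gas phase.

In toluene the conductor-like model raises the barrier by 0.3 kcal/mol and SMD raises it by 1.2 kcal/mol: the first counts as about the same as in the gas phase.

Between the two solvents in the conductor-like model the barrier differs by 0.2 kcal/mol, which counts as about the same.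

The charges are IAO charges.

The labelled atoms are the four ring atoms as drawn, C1 bearing the furan ring, N6 the nitrogen, C4 the carbon with one hydrogen and C7 the methylene carbon; at them C7-C1 breaks, N6-C1 and C7-C4 rise to double bonds, and C4-N6 drops to a single bond.

Signs aside, the labelled atoms bear about as much charge at the transition state as at the reactant end of the path.

Take 100 steps computed alike whose labelled atoms bear about as much charge, signs aside, at the transition state: acetonitrile in the conductor-like model lowers the barrier in 51 of them, leaves it about the same in 33 and raises it in 16; this step is among the 33 with about the same barrier; in SMD acetonitrile raises this step's barrier.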